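Question: for the step `[H]/[N:9]=[CH:5]\C.N[C:6]#[N:7]>>C/[C-:5]=[NH+:9]/[C:6](N)=[N:7]\[H]`, how does the barrier move when the level of theory is changed while the structures are kept?

The bonds change in a ring of five atoms at the saddle point, made up of C5, N9, C6, N7 and H5. The imine `[H]/[N:9]=[CH:5]\C` carries H5 on C5 and holds N9 next to it. The cyanamide `[N:7]#[C:6]N` offers the carbon C6 and the terminal nitrogen N7 of its cyano group. Two bonds form and one breaks. N9-C6 forms and joins the two molecules. C5-H5 breaks, and H5-N7 forms, so the hydrogen passes from the imine carbon to the nitrogen that was the end of the cyano group. C6-N7, drawn triple in the cyanamide, is drawn double in the product. In `[H]/[N:7]=[C:6](N)\[NH+:9]=[C-:5]\C` the carbon C5 is left with a formal negative charge and N9 with a formal positive one.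

The saddle point and the minima on both sides were optimised at B3LYP-D3(BJ)/def2-SVP; each of the other levels is a single point on those structures. As a convention, unless something else is named, an energy here is an electronic energy at B3LYP-D3(BJ)/def2-SVP in the gas phase, and a barrier is counted from the separated molecules. What is open is this: which way does the barrier move on going to each of the other levels, by how much, and what part does the dispersion term play?

The dispersion term comes up at the start: at B3LYP-D3(BJ)/def2-SVP, in electronic energy, the D3(BJ) dispersion term lowers the barrier, counted from the separated molecules, by 3.3 kcal/mol. Next is the change of both method and basis set, where in electronic energy in the gas phase, the change from B3LYP-D3(BJ)/def2-SVP to M06-2X/def2-TZVP//B3LYP-D3(BJ)/def2-SVP raises the barrier, counted from the separated molecules, by 6.4 kcal/mol. For the remaining level, in electronic energy in the gas phase, the change from B3LYP-D3(BJ)/def2-SVP to ωB97M-V/def2-TZVP//B3LYP-D3(BJ)/def2-SVP raises the barrier, counted from the separated molecules, by 5.9 kcal/mol.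

Now the barriers themselves, beginning with the geometry's own level: the calculation finds a barrier in electronic energy above the separated molecules at B3LYP-D3(BJ)/def2-SVP in the gas phase that comes to 30.7 kcal/mol. With the dispersion term left out, the result is a barrier in electronic energy above the separated molecules at B3LYP/def2-SVP//B3LYP-D3(BJ)/def2-SVP in the gas phase that comes to 34.0 kcal/mol. The third entry is a barrier in electronic energy above the separated molecules at M06-2X/def2-TZVP//B3LYP-D3(BJ)/def2-SVP in the gas phase that comes to 37.1 kcal/mol. The series closes with a barrier in electronic energy above the separated molecules at ωB97M-V/def2-TZVP//B3LYP-D3(BJ)/def2-SVP in the gas phase that comes to 36.5 kcal/mol.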